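The question: for the step below, what barrier and what reaction energy does each of five levels of theory give when all of them use the structures optimised at a single level?

In `C1CC[CH:7]=[N+:9]([O-:5])C1.C/[CH:6]=[CH:1]\OC(F)(F)F>>C[C@@H:6]1[C@H:7]2CCCC[N:9]2[O:5][C@@H:1]1OC(F)(F)F`, C7 sits in a six-membered ring, carries one hydrogen and is doubly bonded to N9, which bears O5; N9 has the formal positive charge and O5 the formal negative one. In the other molecule, C6 carries a methyl group, and C1, at the other end of the double bond, carries the oxygen of a trifluoromethoxy group. Comparing the two sides, C7-C6 and O5-C1 form as new bonds, while C7-N9 and C6-C1 each drop to a single bond. C6, C7, N9, O5 and C1 then make up a five-membered ring in the product, and this ring shares C7 and N9 with the six-membered ring.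

As drawn, from left to right, this step is a 1,3-dipolar cycloaddition of a nitrone to an alkene.

At the saddle point the reacting atoms form a five-membered ring, and this saddle point is the exo one. It and the minima on both sides were optimised at B3LYP-D3(BJ)/def2-SVP; every other level here is a single point on those structures. How high is the barrier at the level of the optimisation, and how much energy does the step release? What does each other level give for these two quantities?

Here the level is B3LYP-D3(BJ)/def2-SVP in the gas phase, energies are told in electronic energy and a barrier is measured from the separated molecules, save where something else is named. For the starting level, the calculation gives a barrier that comes to 9.8 kcal/mol above the separated molecules, in electronic energy at B3LYP-D3(BJ)/def2-SVP in the gas phase. The step as a whole comes with a reaction energy of -36.8 kcal/mol between the separate, relaxed molecules of the two sides, in electronic energy at B3LYP-D3(BJ)/def2-SVP in the gas phase.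

Next comes a change of basis set alone. This single point yields a barrier that comes to 15.4 kcal/mol above the separated molecules, in electronic energy at B3LYP-D3(BJ)/def2-TZVP//B3LYP-D3(BJ)/def2-SVP in the gas phase. The step as a whole now comes with a reaction energy of -28.9 kcal/mol between the separate, relaxed molecules of the two sides, in electronic energy at B3LYP-D3(BJ)/def2-TZVP//B3LYP-D3(BJ)/def2-SVP in the gas phase. Set against B3LYP-D3(BJ)/def2-SVP, B3LYP-D3(BJ)/def2-TZVP//B3LYP-D3(BJ)/def2-SVP raises the barrier, counted from the separated molecules, by 5.6 kcal/mol; both barriers are in electronic energy in the gas phase.

Two further levels keep the starting basis set and change the functional. The first of them returns a barrier that comes to 8.9 kcal/mol above the separated molecules, in electronic energy at PBE0-D3(BJ)/def2-SVP//B3LYP-D3(BJ)/def2-SVP in the gas phase. For the two ends of the step it returns a reaction energy of -43.7 kcal/mol between the separate, relaxed molecules of the two sides, in electronic energy at PBE0-D3(BJ)/def2-SVP//B3LYP-D3(BJ)/def2-SVP in the gas phase. Set against B3LYP-D3(BJ)/def2-SVP, PBE0-D3(BJ)/def2-SVP//B3LYP-D3(BJ)/def2-SVP moves the barrier, counted from the separated molecules, by 0.9 kcal/mol: the two values count as about the same; both barriers are in electronic energy in the gas phase.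

The second of them gives a barrier that comes to 12.1 kcal/mol above the separated molecules, in electronic energy at ωB97X-D/def2-SVP//B3LYP-D3(BJ)/def2-SVP in the gas phase. The two ends of the step are separated by a reaction energy of -43.6 kcal/mol between the separate, relaxed molecules of the two sides, in electronic energy at ωB97X-D/def2-SVP//B3LYP-D3(BJ)/def2-SVP in the gas phase. Set against B3LYP-D3(BJ)/def2-SVP, ωB97X-D/def2-SVP//B3LYP-D3(BJ)/def2-SVP raises the barrier, counted from the separated molecules, by 2.3 kcal/mol; both barriers are in electronic energy in the gas phase.

The remaining level differs from the starting one in both functional and basis set. The same structures now yield a barrier that comes to 14.1 kcal/mol above the separated molecules, in electronic energy at M06-2X/6-311+G(d,p)//B3LYP-D3(BJ)/def2-SVP in the gas phase. With it stands a reaction energy of -41.0 kcal/mol between the separate, relaxed molecules of the two sides, in electronic energy at M06-2X/6-311+G(d,p)//B3LYP-D3(BJ)/def2-SVP in the gas phase. Set against B3LYP-D3(BJ)/def2-SVP, M06-2X/6-311+G(d,p)//B3LYP-D3(BJ)/def2-SVP raises the barrier, counted from the separated molecules, by 4.3 kcal/mol; both barriers are in electronic energy in the gas phase.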